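How does this reaction run, and how high is its barrier: `C[NH:7][N:9]=O.C[C:1]#[N:6]>>C/[C:1](=[N:6]/[N:9]=O)[NH:7]C`?

Let's begin with what the drawing shows. N7 carries a methyl group and a hydrogen, and its third bond goes to N9, the nitrogen of the nitroso group. C1 carries a methyl group and is joined to N6 by a triple bond. On the right of the arrow, N7 stands on C1 and N9 stands on N6, with C1-N6 drawn as a double bond. So N7-C1 forms, N9-N6 forms and N7-N9 breaks, and the reacting atoms make a ring of four atoms at the transition state.

What could one foresee from the structures alone? The forecaster reasoned that N7 would be a poor nucleophile because its lone pair would be delocalised into the nitroso group. It reasoned that C1 would be only a weak electrophile. The forecaster judged that a four-centre transition state would have an unfavourable orbital arrangement, and it concluded that no easy path should exist. The forecaster reasoned that N7 would have to attack C1 first because only then would N6 be able to capture N9. It expected N7-N9 to change last. The forecaster pictured two stages: addition of N7 to C1, then a shift of the nitroso group from N7 to N6. The forecaster expected a central transition state because the new bond to C1 would be partly made where that shift would begin.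

Now for the calculation: energies are given in electronic energy at B3LYP-D3(BJ)/def2-SVP in the gas phase, unless something else is named, and a barrier is counted from the complex of the two partners. For the bonds, by bond order is meant the Wiberg bond order in the IAO basis, by charge the IAO charge.

Keep your eye on N7-C1, N9-N6 and N7-N9: at 1% of the stretch of the path in which the bonds change the electronic energy at B3LYP-D3(BJ)/def2-SVP in the gas phase is 20.2 kcal/mol above the complex of the two partners, with N7-C1 at 2.54 Å (bond order 0.02), N9-N6 at 2.55 Å (0.01), N7-N9 at 1.41 Å (1.16).

Where does the transition state lie? The transition state lies at 33% of the stretch of the path in which the bonds change. The blind forecast that the transition state would be central does not hold: judged by how far the bond changes have come, the transition state is early. Now N7-N9: at the transition state, N7-C1 is less advanced than N7-N9, and N7-N9 is further along than N9-N6 at the transition state.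

How high is that point? The calculation gives a barrier in electronic energy above the complex of the two partners at B3LYP-D3(BJ)/def2-SVP in the gas phase that comes to 55.3 kcal/mol. Beside it stands a barrier in electronic energy above the complex of the two partners at ωB97M-V/def2-TZVP//B3LYP-D3(BJ)/def2-SVP in the gas phase that comes to 61.7 kcal/mol. On the height, the blind forecast of 38.0 kcal/mol for the barrier in electronic energy above the complex of the two partners at B3LYP-D3(BJ)/def2-SVP in the gas phase lies 17.3 kcal/mol under the calculated value.

Do the bonds change together or one after the other? N7-N9 is half changed at 26% of the stretch of the path in which the bonds change; N7-C1 is half changed at 39% of that stretch; N9-N6 is half changed at 51% of that stretch. The forecast that N7-N9 would change last does not hold: that bond is half changed well before N9-N6. As for the sequence, the blind forecast that N7-C1 would change before N7-N9 along the path has the numbers leaning against it: they put N7-N9 ahead, though not by enough on every measure for a firm call. The forecast that the path would run in two stages does not hold: along the path the bonds change in one stage.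

Past the saddle point, return to N9-N6 and N7-N9: at 74% of the stretch of the path in which the bonds change the electronic energy at B3LYP-D3(BJ)/def2-SVP in the gas phase is 25.8 kcal/mol above the complex of the two partners, with N7-C1 at 1.43 Å (bond order 1.03), N9-N6 at 1.61 Å (0.86), N7-N9 at 2.28 Å (0.12). Mind you, the point at 74% of that stretch is not the path's end: its energy stands 22.9 kcal/mol above the minimum at the product end of the path. The whole step has a reaction energy in electronic energy between the minima at the two ends of the path at B3LYP-D3(BJ)/def2-SVP in the gas phase that comes to 2.9 kcal/mol.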